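Which groups sit on the reacting atoms of `C[N+:4](C)([CH2:2][C:3](OC(F)(F)F)=[CH2:9])[O-:8]>>C[N:4](C)[O:8][CH2:9][C:3](OC(F)(F)F)=[CH2:2]`? The reactant is an amine oxide, neutral overall. N4 carries two methyl groups, the oxygen O8 and the methylene carbon C2, and it bears the positive formal charge, while O8 bears the negative one. C2 is joined to C3, and C3 carries a trifluoromethoxy group and a double bond to the terminal methylene C9.

The step drawn here, read from left to right, is a [2,3]-Meisenheimer rearrangement of an allylic amine oxide.

Which atoms make up the reacting chain? Read along the bonds, it runs O8, N4, C2, C3, C9, five atoms in all. Its two ends, O8 and C9, share no bond in the reactant.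

Which bonds change? C2-N4 breaks and C9-O8 forms in the same step. C9-C3 drops to a single bond, and C3-C2 rises to a double bond.

What is new in the product? In `[CH2:2]=[C:3]([CH2:9][O:8][N:4](C)C)OC(F)(F)F`, O8 links N4 to C9, and both formal charges are gone. The nitrogen is a neutral amine nitrogen, C9 is a methylene bonded to oxygen, and C2 is now the terminal methylene of the double bond.

In this class one molecule passes through the saddle point; its barriers here are measured from the reactant at its lowest located minimum, at B3LYP-D3(BJ)/def2-SVP, on that level's own geometries and harmonic frequencies, the gas ideal at 1 atm, 298.15 K.

Zero-point energy, thermal enthalpy and entropy all change on the way up; the first two changes, and minus the temperature times the third, make the electronic barrier a free energy of activation.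

On this step a correction of -2.2 kcal/mol links the electronic barrier, 10.9 kcal/mol, to the barrier in free energy, 8.7 kcal/mol.

-0.5 kcal/mol is the entropy term by itself: translation and nearly all rotation of the single molecule carry through to the saddle point unchanged.

Four in five corrections among 91 counted steps of this class fall between -2.1 kcal/mol and -0.3 kcal/mol; the median is -1.2 kcal/mol; the step told here lies under that range.

An estimate for a further step of the class: its electronic barrier with 1.2 kcal/mol taken off, give or take 0.9 kcal/mol; at least four counted steps in five bear that out.

For this step the median correction gives 9.7 kcal/mol, the computed barrier 8.7 kcal/mol: a gap of 1.0 kcal/mol, outside the margin. B3LYP-D3(BJ)/def2-SVP puts this step's electronic barrier too low: on the same geometries ωB97M-V/def2-TZVP gives 20.9 kcal/mol.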